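`COC(=O)CC[S:3]C.C/C=C/[CH2:8][Br:9]`

On the board we have two bonds to settle, S3-C8, which forms, and C8-Br9, which breaks, in `COC(=O)CC[S:3]C.C/C=C/[CH2:8][Br:9]>>C/C=C/[CH2:8][S@@+:3](C)CCC(=O)OC.[Br-:9]`. The step drawn here, read from left to right, is a bimolecular alkylation of a sulfide by an alkyl halide to a sulfonium salt. Let us read the two partners slowly. In the sulfide, S3 carries a methyl group and a two-carbon chain that ends in the methyl ester group. It has two carbon neighbours on the left of the arrow and three on the right, where it bears a formal positive charge. In the bromide, C8 is a methylene carbon joined to Br9 and to one end of a carbon-carbon double bond, and a methyl group stands on the other end of that double bond. On the right of the arrow, Br9 stands alone as bromide, with a formal negative charge. The double bond and the ester group are drawn the same on both sides. All the drawn change sits at C8, with S3 on one side and Br9 on the other.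

Three things are open to us: the height of the barrier, the place of the transition state on the path, and the sequence of the two bond changes. Before any energy goes on the board, a word on terms: what follows is electronic energy at B3LYP-D3(BJ)/ma-def2-SVP (with p functions on hydrogen) in a conductor-like polarizable continuum model of acetonitrile wherever nothing else is named, with each barrier counted from the complex of the two partners; the geometries were optimised in that medium too. For the bonds, the charges are IAO charges and the bond orders are of Wiberg's kind, in the IAO basis.

Now we walk the path from the reactant end. The atoms to watch are S3, C8 and Br9. At 2% of the stretch of the path in which the bonds change the electronic energy at B3LYP-D3(BJ)/ma-def2-SVP (with p functions on hydrogen) in a conductor-like polarizable continuum model of acetonitrile is 2.1 kcal/mol above the complex of the two partners, with S3-C8 at 3.23 Å (bond order 0.03), C8-Br9 at 2.15 Å (0.81).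

How high is the transition state? The calculation finds a 7.7 kcal/mol barrier in electronic energy above the complex of the two partners at B3LYP-D3(BJ)/ma-def2-SVP (with p functions on hydrogen) in a conductor-like polarizable continuum model of acetonitrile. Right beside it stands a 15.8 kcal/mol barrier in electronic energy above the complex of the two partners at ωB97M-V/def2-TZVP//B3LYP-D3(BJ)/ma-def2-SVP (with p functions on hydrogen) in a conductor-like polarizable continuum model of acetonitrile.

Where on the path does the transition state lie? The transition state lies at 46% of the stretch of the path in which the bonds change. How much of the change in bond order is done at that point? The two forming and breaking bonds have made 45% of their change in bond order at the transition state, on average: by that measure (under 40% early, over 60% late) it is central; where it lies on the way, in per cent of the stretch, is another measure. Which of S3-C8 and C8-Br9 has come further at the transition state? C8-Br9 is further along than S3-C8 at the transition state.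

Do the two bonds change together or one after the other? Along the path C8-Br9 changes before S3-C8. Where along the stretch does each bond pass the middle of its change? C8-Br9 reaches half of its change at 35% of the stretch of the path in which the bonds change, and S3-C8 reaches half of its change at 67% of that stretch. As for the profile, the path runs in two stages through a single transition state, with no minimum between them.

Now we look at S3-C8 and C8-Br9 once more. At 97% of the stretch of the path in which the bonds change the electronic energy at B3LYP-D3(BJ)/ma-def2-SVP (with p functions on hydrogen) in a conductor-like polarizable continuum model of acetonitrile is 1.8 kcal/mol below the complex of the two partners, with S3-C8 at 2.03 Å (bond order 0.81), C8-Br9 at 3.25 Å (0.03). The point at 97% of that stretch is not the path's end: its energy stands 7.6 kcal/mol above the minimum at the product end of the path. The whole step comes out with a -9.4 kcal/mol reaction energy in electronic energy between the minima at the two ends of the path at B3LYP-D3(BJ)/ma-def2-SVP (with p functions on hydrogen) in a conductor-like polarizable continuum model of acetonitrile.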